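The methoxymethyl member: `COC[C:7](=[C:5]=[O:4])[C:2](C)=[O:6].C[C:3]#[CH:8]>>COC[c:7]1[c:5](=[O:4])[cH:8][c:3](C)[o:6][c:2]1C`

The cyclopentyl member: `C[C:2](=[O:6])[C:7](C1CCCC1)=[C:5]=[O:4].C[C:3]#[CH:8]>>C[c:2]1[o:6][c:3](C)[cH:8][c:5](=[O:4])[c:7]1C1CCCC1`

Read from left to right, both reactions drawn here are of one class: each is a [4+2] cycloaddition of an alpha-oxoketene with an alkyne to a 4H-pyran-4-one.

The methoxymethyl member and the cyclopentyl member share one alkyne, `[CH:8]#[C:3]C`, with a methyl group on C3 and hydrogen on C8. The other partner in each is an alpha-oxoketene: C7 is double-bonded to C5, C5 is double-bonded to O4, and C7 also carries an acetyl group made up of C2, its methyl group and O6. Two bonds form, O6-C3 and C5-C8, and no drawn bond breaks. A six-membered ring closes through O6, C2, C7, C5, C8 and C3. Within that ring C2-C7 rises to a double bond, O6-C2 drops to a single bond and C7-C5 drops to a single bond, while C3-C8, a triple bond in the alkyne, stands as a double bond. The one group that is changed is the substituent on C7: methoxymethyl in `COC[C:7](=[C:5]=[O:4])[C:2](C)=[O:6]`, cyclopentyl in `C[C:2](=[O:6])[C:7](=[C:5]=[O:4])C1CCCC1`. C7 forms neither new bond; it stands directly next to C5, one end of the new C5-C8 bond. The products are the pyranones `COC[c:7]1[c:2](C)[o:6][c:3](C)[cH:8][c:5]1=[O:4]` and `C[c:3]1[cH:8][c:5](=[O:4])[c:7](C2CCCC2)[c:2](C)[o:6]1`, each with O4 as the carbonyl oxygen on C5, methyl groups on C2 and C3, hydrogen on C8 and the varied group on C7.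

Which barrier is the lower is said only for gaps over 1.0 kcal/mol; both members' barriers are counted from the separated molecules; the kind of energy and the medium stay the same throughout: electronic energy, in the gas phase; no structure is optimised anew for either level: the geometries are those of B3LYP-D3(BJ)/def2-SVP.

The methoxymethyl member comes to a barrier of 13.4 kcal/mol at B3LYP-D3(BJ)/def2-SVP, the cyclopentyl member to one of 16.3 kcal/mol: the two lie 2.9 kcal/mol apart, and the methoxymethyl member has the lower barrier.

At ωB97M-V/def2-TZVP the calculation gives 20.3 kcal/mol for the methoxymethyl member and 22.8 kcal/mol for the cyclopentyl member; the methoxymethyl member's is the lower by 2.5 kcal/mol.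

The change from B3LYP-D3(BJ)/def2-SVP to ωB97M-V/def2-TZVP moves the methoxymethyl member's barrier by +6.9 kcal/mol and the cyclopentyl member's by +6.5 kcal/mol; the gap between the two, counted as the cyclopentyl member's barrier less the methoxymethyl member's, changes from +2.9 kcal/mol to +2.5 kcal/mol, by 0.4 kcal/mol.

Taking the counted pairs of the class together, 299 pairs of 216 reactions, by size, the median move is 7.6 kcal/mol for a barrier and 0.5 kcal/mol for a gap, and eight gaps of ten move by 0.9 kcal/mol or less; the order that is called at B3LYP-D3(BJ)/def2-SVP, in 196 pairs, stands at ωB97M-V/def2-TZVP in 168, is turned round in none and is too close to call in 28; the count holds this pair too.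

For a further pair of this class, the gap at B3LYP-D3(BJ)/def2-SVP carries over to ωB97M-V/def2-TZVP as it is, within 0.9 kcal/mol in eight cases of ten; a barrier by itself moves by 7.6 kcal/mol in the median, at least twice as far as a gap (0.5 kcal/mol); these numbers leave aside how near either level comes to the truth.

For this pair the gap's move is 0.4 kcal/mol: within the 0.9 kcal/mol of eight in ten; the pair's order holds: the methoxymethyl member has the lower barrier at B3LYP-D3(BJ)/def2-SVP and at ωB97M-V/def2-TZVP.

How often such an estimate holds was counted on some computed cases of the class; for further cases it may hold less often.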